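What can be read off the drawing before any energy is asked for? In `C[CH:8](C)[Br:7]` the carbon C8 carries two methyl groups, one hydrogen and the bromine Br7. The other reactant, `[N-:3]=[N+:2]=[N-:1]`, is a chain of three nitrogen atoms with a formal negative charge at either end. In the step N3-C8 forms and C8-Br7 breaks, which leaves `CC(C)N=[N+]=[N-]` and `[Br-]`.

How high should the climb be? The forecaster reasoned that the two methyl groups on C8 would hamper the approach of the anion opposite to Br7. It thought that a thin, linear nucleophile would pay only a small price for this. The forecaster judged bromide a good leaving group, and it expected the medium to stabilise the compact anion of the reactants more than the spread-out charge at the saddle point. For the reaction energy the forecaster argued that the new bond to nitrogen should outweigh the one given up, and it expected weaker stabilisation of bromide to take back some of that gain.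

A number means nothing until its convention is fixed: energies are given in electronic energy at ωB97M-V/def2-TZVP//B3LYP-D3(BJ)/ma-def2-SVP (with p functions on hydrogen) in a conductor-like polarizable continuum model of acetonitrile, unless something else is named, and a barrier is counted from the separated molecules; the geometries were optimised in that medium too. With that settled, the calculation finds a barrier in electronic energy above the separated molecules at ωB97M-V/def2-TZVP//B3LYP-D3(BJ)/ma-def2-SVP (with p functions on hydrogen) in a conductor-like polarizable continuum model of acetonitrile that comes to 14.4 kcal/mol. Concerning this height, the blind forecast of 20.0 kcal/mol for the barrier in electronic energy above the separated molecules at ωB97M-V/def2-TZVP//B3LYP-D3(BJ)/ma-def2-SVP (with p functions on hydrogen) in a conductor-like polarizable continuum model of acetonitrile lies 5.6 kcal/mol over the calculated value. Across the whole step the same treatment yields a reaction energy in electronic energy between the separate, relaxed molecules of the two sides at ωB97M-V/def2-TZVP//B3LYP-D3(BJ)/ma-def2-SVP (with p functions on hydrogen) in a conductor-like polarizable continuum model of acetonitrile that comes to -22.6 kcal/mol. The blind forecast of -15.0 kcal/mol for the reaction energy in electronic energy between the separate, relaxed molecules of the two sides at ωB97M-V/def2-TZVP//B3LYP-D3(BJ)/ma-def2-SVP (with p functions on hydrogen) in a conductor-like polarizable continuum model of acetonitrile lies 7.6 kcal/mol over the calculated value.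

Which kind of energy is meant, though? Zero-point energy is the vibrational energy that a molecule keeps even in its lowest state. Once it is included, going from electronic energy to electronic energy with zero-point energy at B3LYP-D3(BJ)/ma-def2-SVP (with p functions on hydrogen) in a conductor-like polarizable continuum model of acetonitrile moves the barrier, counted from the separated molecules, by 0.4 kcal/mol, which counts as about the same. On the next rung, going from electronic energy to enthalpy at B3LYP-D3(BJ)/ma-def2-SVP (with p functions on hydrogen) in a conductor-like polarizable continuum model of acetonitrile moves the barrier, counted from the separated molecules, by 0.2 kcal/mol, which counts as about the same. What does the free energy do? Here going from electronic energy to free energy (harmonic, 1 atm) at B3LYP-D3(BJ)/ma-def2-SVP (with p functions on hydrogen) in a conductor-like polarizable continuum model of acetonitrile raises the barrier, counted from the separated molecules, by 7.5 kcal/mol. How are the softest vibrations handled, and which standard state applies? With both of these choices made, the saddle point stands at a barrier in free energy (low modes after Grimme, 1 M) above the separated molecules at ωB97M-V/def2-TZVP//B3LYP-D3(BJ)/ma-def2-SVP (with p functions on hydrogen) in a conductor-like polarizable continuum model of acetonitrile that comes to 20.9 kcal/mol.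

One question remains: from where is the count taken? The two partners can meet in a complex ahead of the saddle point, and that complex is a starting point of its own. Taken from there, the optimised structures give a barrier in electronic energy above the complex of the two partners at ωB97M-V/def2-TZVP//B3LYP-D3(BJ)/ma-def2-SVP (with p functions on hydrogen) in a conductor-like polarizable continuum model of acetonitrile that comes to 17.3 kcal/mol. How far apart do the two zeros lie at the level of the geometries? There counted from the complex of the two partners the barrier in electronic energy at B3LYP-D3(BJ)/ma-def2-SVP (with p functions on hydrogen) in a conductor-like polarizable continuum model of acetonitrile is 2.2 kcal/mol higher than counted from the separated molecules. One caution: in a basis of this size each partner borrows the other's basis functions once the two are close, which lowers the complex and the transition state by a few kcal/mol against the separated molecules (basis-set superposition).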